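We begin at the reactant end of the path, with the open chain of the left-hand structure on the board. The whole step as drawn, with labels on the reacting atoms, is `CO/[C:8](=[N:2]\C)[N-:5][N+:6]#[C:4]C(C)(C)C>>CO[c:8]1[n:2](C)[c:4](C(C)(C)C)[n:6][n:5]1`. As drawn, from left to right, this step is a ring closure of an N-imidoyl nitrile imine to a 4H-1,2,4-triazole.

Let us read the left side along the chain. C8 carries a methoxy group and a double bond to N2, and N2 carries a methyl group. C8 is also joined to N5, which bears the formal negative charge. N5 is joined to N6, which bears the formal positive charge, and N6 is triply bonded to C4. C4 carries the tert-butyl group. On the right side the formal charges are gone, and the ring has five atoms, two carbons and three nitrogens.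

C4-N2 is the one new bond, and it closes the ring. Writing the ring with localised bonds, we see that C8-N2 drops to a single bond and N5-C8 rises to a double bond. C4-N6 starts out as a triple bond and drops to a double bond.

We fix our terms on the board: the setting, unless another is named: electronic energy, B3LYP-D3(BJ)/def2-SVP, the gas phase, with a barrier measured from the minimum at the reactant end of the path. By bond order is meant the Wiberg bond order in the IAO basis, by charge the IAO charge.

Where on the path does the transition state lie? The transition state is reached at 14% of the stretch of the path in which the bonds change. At that point we look at C4 and N2, the pair that the new bond joins. 14% into the stretch of the path in which the bonds change, the electronic energy at B3LYP-D3(BJ)/def2-SVP in the gas phase stands at 4.9 kcal/mol above the minimum at the reactant end of the path; C4-N2 is 2.48 Å long (bond order 0.17).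

How high is the barrier? The calculation finds a barrier that comes to 4.9 kcal/mol in electronic energy above the minimum at the reactant end of the path at B3LYP-D3(BJ)/def2-SVP in the gas phase. Beside it stands a barrier that comes to 3.2 kcal/mol in electronic energy above the minimum at the reactant end of the path at ωB97M-V/def2-TZVP//B3LYP-D3(BJ)/def2-SVP in the gas phase.

How far has the bond change come at the transition state? Judged by how far the bond change has come at the transition state, 11% (under 40% early, over 60% late), the transition state is early; the per cent of the stretch says where it lies on the way, which is another measure. Along the path the bonds change in one stage.

Where does C4-N2 reach the middle of its change? C4-N2 reaches half of its change at 56% of the stretch of the path in which the bonds change.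

What do we find at C4-N2 further along the stretch? 96% into the stretch of the path in which the bonds change, the electronic energy at B3LYP-D3(BJ)/def2-SVP in the gas phase stands at 34.6 kcal/mol below the minimum at the reactant end of the path; C4-N2 is 1.50 Å long (bond order 1.08). The point at 96% of that stretch is not the path's end: its energy stands 15.8 kcal/mol above the minimum at the product end of the path. The step has a reaction energy of -50.4 kcal/mol in electronic energy between the minima at the two ends of the path at B3LYP-D3(BJ)/def2-SVP in the gas phase.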